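Let us put on the board the ring of atoms in which the bonds change, with the whole reaction around it: `[CH2:2]=[S+:5][O-:4].c1cncc(C[C:7]#[CH:8])c1>>c1cncc(C[C:7]2=[CH:8][CH2:2][S:5][O:4]2)c1`. At the transition state the reacting atoms form a ring of five: C2, S5 and O4 from `[CH2:2]=[S+:5][O-:4]`, C7 and C8 from `[CH:8]#[C:7]Cc1cccnc1`. We walk round it slowly. C2 carries two hydrogens and a double bond to S5; the sulfur bears the positive formal charge and O4 the negative one. C8 is the end of the triple bond and keeps its hydrogen, while C7 holds the methylene group that links it to the pyridine ring. Two bonds form, C2-C8 and O4-C7. C2-S5 drops to a single bond. C7-C8 is drawn triple on the left and double on the right. We arrive at `[CH:8]1=[C:7](Cc2cccnc2)[O:4][S:5][CH2:2]1`, with S5 and O4 still joined inside the new ring. The step drawn here, read from left to right, is a 1,3-dipolar cycloaddition of a sulfine (a thiocarbonyl oxide) to an alkyne.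

Now we have one saddle point and several questions. Which number do we call its barrier? From which starting point do we count? And how far does that number move when we keep the structures and change the level?

We need a convention for the numbers: unless something else is named, an energy here is an electronic energy at ωB97M-V/def2-TZVP on geometries from B3LYP-D3(BJ)/def2-SVP in the gas phase and a barrier is counted from the separated molecules. For our saddle point the calculation gives a barrier that comes to 20.3 kcal/mol in electronic energy above the separated molecules at ωB97M-V/def2-TZVP//B3LYP-D3(BJ)/def2-SVP in the gas phase. The two partners also meet in a minimum at the reactant end of the path, and that minimum is a starting point of its own. From there we write down a barrier that comes to 26.9 kcal/mol in electronic energy above the complex of the two partners at ωB97M-V/def2-TZVP//B3LYP-D3(BJ)/def2-SVP in the gas phase. How far apart do the two zeros lie at the level of the geometries? Counted from the complex of the two partners the barrier in electronic energy at B3LYP-D3(BJ)/def2-SVP in the gas phase is 9.9 kcal/mol higher than counted from the separated molecules. Keep basis-set superposition in mind: with a double-zeta basis, partners that sit close use each other's basis functions, so the complex and the saddle point both come out a few kcal/mol too low relative to the separated molecules.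

We leave the zero now and turn to the method. We hold one set of structures fixed and let the level vary. One set of structures, the saddle point and the minima on both sides as optimised at B3LYP-D3(BJ)/def2-SVP, gives a barrier in electronic energy above the separated molecules in the gas phase of 10.4 kcal/mol at B3LYP-D3(BJ)/def2-SVP, 15.2 kcal/mol at B3LYP/6-31G(d), 16.8 kcal/mol at B3LYP-D3(BJ)/def2-TZVP, 16.8 kcal/mol at ωB97X-D/6-311+G(d,p) and 20.3 kcal/mol at ωB97M-V/def2-TZVP. Next we set each of three levels against the level of the geometry, one line at a time. On the opening line, from B3LYP-D3(BJ)/def2-SVP to B3LYP/6-31G(d)//B3LYP-D3(BJ)/def2-SVP the barrier, counted from the separated molecules, rises by 4.8 kcal/mol; both barriers are in electronic energy in the gas phase. On the line beneath, from B3LYP-D3(BJ)/def2-SVP to B3LYP-D3(BJ)/def2-TZVP//B3LYP-D3(BJ)/def2-SVP the barrier, counted from the separated molecules, rises by 6.4 kcal/mol; both barriers are in electronic energy in the gas phase. And on the closing line, from B3LYP-D3(BJ)/def2-SVP to ωB97X-D/6-311+G(d,p)//B3LYP-D3(BJ)/def2-SVP the barrier, counted from the separated molecules, rises by 6.4 kcal/mol; both barriers are in electronic energy in the gas phase.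

Where does the step lead, once the ring has closed? The step shows a reaction energy that comes to -48.2 kcal/mol in electronic energy between the minima at the two ends of the path at ωB97M-V/def2-TZVP//B3LYP-D3(BJ)/def2-SVP in the gas phase. We also record a reaction energy that comes to -58.0 kcal/mol in electronic energy between the minima at the two ends of the path at B3LYP-D3(BJ)/def2-SVP in the gas phase.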